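What is the barrier of the step below in each of two calculations, where does it stand among the steps of its class, and what should be allowed for a next step of that class?

The terminal alkyne `[CH:8]#[C:3]CC(F)F` carries one hydrogen on C8 and, on C3, a methylene group that leads on to a difluoromethyl end. Its partner, boron trichloride `Cl[B:4](Cl)[Cl:9]`, has three chlorines on B4, and Cl9 is one of them. The reaction as drawn is `FC(F)C[C:3]#[CH:8].Cl[B:4](Cl)[Cl:9]>>FC(F)C/[C:3](=[CH:8]/[B:4](Cl)Cl)[Cl:9]`.

The step drawn here, read from left to right, is a haloboration of an alkyne, boron and the halogen adding to one side over four centres.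

Two new bonds form, C8-B4 and C3-Cl9, and B4-Cl9 breaks. C8-C3, a triple bond in the alkyne, is a double bond in the product `FC(F)C/[C:3]([Cl:9])=[CH:8]/[B:4](Cl)Cl`. In that product C8 bears the dichloroboryl group, with two chlorines left on B4, and C3 bears Cl9, which stands cis to B4 across the double bond.

Geometries from B3LYP-D3(BJ)/def2-SVP; on them electronic energies in the gas phase, barriers from the separated molecules.

This step's barrier is 17.7 kcal/mol at M06-2X/def2-TZVP and 14.7 kcal/mol at ωB97M-V/def2-TZVP: it moves by -3.0 kcal/mol.

The 53 steps of its class computed alike show -2.4 kcal/mol in the median for that change, eight of ten between -3.1 kcal/mol and -1.9 kcal/mol: this step lies inside that span.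

For a next step of this class computed alike, add the class's median to its barrier at M06-2X/def2-TZVP and allow 0.7 kcal/mol either way for the barrier at ωB97M-V/def2-TZVP: in the class itself that held for eight of ten or more of the steps.

Left as it stands, this step's 17.7 kcal/mol at M06-2X/def2-TZVP lies 3.0 kcal/mol from its barrier at ωB97M-V/def2-TZVP; once the median is added the distance is 0.6 kcal/mol (the sum: 15.3 kcal/mol): within the allowance.

This step is itself among the 53 steps counted.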